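Start with the drawing of the 2-furyl case: `c1coc(/[CH:1]=[CH:4]/[CH:7]=[CH2:5])c1.CCC[CH:8]=[O:6]>>CCC[C@@H:8]1[CH2:5][CH:7]=[CH:4][C@@H:1](c2ccco2)[O:6]1`. The diene `[CH2:5]=[CH:7]/[CH:4]=[CH:1]/c1ccco1` carries its 2-furyl group on the end carbon C1, and its other end, C5, is a plain methylene. The aldehyde `CCC[CH:8]=[O:6]` brings its carbonyl carbon C8 and its oxygen O6. The second reaction uses the same aldehyde and swaps only that one group: `C/[CH:1]=[CH:4]/[CH:7]=[CH2:5].CCC[CH:8]=[O:6]>>CCC[C@@H:8]1[CH2:5][CH:7]=[CH:4][C@@H:1](C)[O:6]1`. Here the diene `[CH2:5]=[CH:7]/[CH:4]=[CH:1]/C` has a methyl group on C1. In both reactions C5-C8 forms and C1-O6 forms, and the product has a six-membered ring. C7-C4 rises to a double bond, and C1-C4, C5-C7 and C8-O6 drop to single bonds. The group that changes sits directly on C1, an atom that gains a bond.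

The forecaster reasoned that the aldehyde is a poor partner and that the diene supplies the electrons. The forecaster pictured a polarised transition state, with positive character on C1 and negative character on O6. In the forecaster's view the group on C1 should stabilise that electron-poor carbon. A methyl group would do this only weakly. A 2-furyl group should do it much better, since its ring would spread the charge. The forecaster judged that the furyl group would also settle the starting diene through conjugation, but it judged this secondary. The forecaster concluded that the 2-furyl member would have the lower barrier by a clear margin.

For the energies, unless something else is named, an energy here is an electronic energy at ωB97M-V/def2-TZVP on geometries from B3LYP-D3(BJ)/def2-SVP in the gas phase and a barrier is counted from the separated molecules. Now the two barriers: the blind forecast that the 2-furyl member would have the lower barrier does not hold: the barrier in electronic energy above the separated molecules at ωB97M-V/def2-TZVP//B3LYP-D3(BJ)/def2-SVP in the gas phase for the 2-furyl member, 26.5 kcal/mol, is higher than that for the methyl member, 24.8 kcal/mol. As for the gap between them, the blind forecast of 3.0 kcal/mol for the gap by which the 2-furyl member would lie below the other, both barriers taken in electronic energy above the separated molecules at ωB97M-V/def2-TZVP//B3LYP-D3(BJ)/def2-SVP in the gas phase, came out 4.7 kcal/mol too large. Put as one figure for the pair, the barrier in electronic energy above the separated molecules at ωB97M-V/def2-TZVP//B3LYP-D3(BJ)/def2-SVP in the gas phase of the methyl member lies 1.7 kcal/mol below that of the 2-furyl member.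

Next come the transition states of the two members, each an exo arrangement with a ring of six reacting atoms. By bond order is meant the Wiberg bond order in the IAO basis, by charge the IAO charge, at B3LYP-D3(BJ)/def2-SVP. The group stands on C1. The next bond to ask about is C1-O6. In the calculation, the share of its change in bond order that C1-O6 has made at the transition state of the 2-furyl member, 26%, is smaller than that at the transition state of the methyl member, 33%. At the methylene end of the diene, the share of its change in bond order that C5-C8 has made at the transition state of the methyl member, 48%, is smaller than that at the transition state of the 2-furyl member, 55%. Within the 2-furyl member alone, at the transition state of the 2-furyl member, C5-C8 is further along than C1-O6. Along the path, the transition state is central in both members.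

Then the atoms themselves. On the carbon that carries the group, the charge on C1 at the transition state of the 2-furyl member, -0.03 e, is more negative than that at the transition state of the methyl member, 0.04 e. At the aldehyde oxygen, the charge on O6 at the transition state of the methyl member, -0.47 e, is more positive than that at the transition state of the 2-furyl member, -0.50 e. At the other pair of reacting carbons, the two members are about the same in the charge on C5 and the charge on C8, all at the transition state.

At the product end of the step, the reaction energy in electronic energy between the separate, relaxed molecules of the two sides at ωB97M-V/def2-TZVP//B3LYP-D3(BJ)/def2-SVP in the gas phase for the 2-furyl member, -24.1 kcal/mol, is higher than that for the methyl member, -27.0 kcal/mol. The two transition states also come with a second pair of barriers: the barrier in electronic energy above the separated molecules at B3LYP-D3(BJ)/def2-SVP in the gas phase for the methyl member, 20.3 kcal/mol, is lower than that for the 2-furyl member, 21.4 kcal/mol.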